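The isobutyl member is `FC(F)[CH2:3][OH:5].CC(C)C[C:2](C(F)(F)F)=[O:4]>>FC(F)[CH:3]=[O:5].CC(C)C[C@H:2](C(F)(F)F)[OH:4]`, and the 1,3-dioxolan-2-yl member is `FC(F)[CH2:3][OH:5].FC(F)(F)[C:2](C1OCCO1)=[O:4]>>FC(F)[CH:3]=[O:5].FC(F)(F)[C@@H:2](C1OCCO1)[OH:4]`. Read from left to right, both reactions drawn here are of one class: each is an uncatalysed transfer of two hydrogens from an alcohol to a carbonyl group.

A single group separates the two structures: the substituent on the carbonyl carbon C2 of the ketone. In the isobutyl member it is an isobutyl group, bonded to C2 through its methylene carbon, which is joined in turn to a carbon bearing two methyl groups. In the 1,3-dioxolan-2-yl member it is a saturated ring, bonded to C2 through the ring carbon that stands between the two ring oxygens. That ring has five atoms, two oxygens and three carbons. The rest of the drawing is common to both reactions. The alcohol is a primary alcohol: C3 carries the oxygen O5 with its hydrogen H5, the hydrogen H3, a second hydrogen and a difluoromethyl group. In the ketone, C2 is double-bonded to O4 and also carries a trifluoromethyl group. Two bonds form, H3-C2 and H5-O4, and two break, H3-C3 and O5-H5. C3-O5 rises to a double bond, and C2-O4 drops to a single bond. The changed group therefore stands directly on C2, an atom that gains a bond. The alcohol ends as an aldehyde, with the difluoromethyl group on its carbonyl carbon C3. The ketone ends as a secondary alcohol, in which C2 bears four different substituents and is a stereocentre.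

Either member's barrier starts from the separated molecules; a gap is called only where it is larger than 1.0 kcal/mol; the kind of energy and the level stay the same throughout: electronic energy, at B3LYP-D3(BJ)/def2-SVP; each structure is the one optimised in the gas phase, with the solvent model added by a single-point calculation. In the gas phase the barrier is 22.1 kcal/mol for the isobutyl member and 18.4 kcal/mol for the 1,3-dioxolan-2-yl member; the 1,3-dioxolan-2-yl member's is the lower by 3.7 kcal/mol. For the isobutyl member the barrier in a conductor-like polarizable continuum model of acetonitrile is 24.9 kcal/mol, for the 1,3-dioxolan-2-yl member it is 21.8 kcal/mol; between the two lies a gap of 3.1 kcal/mol, the 1,3-dioxolan-2-yl member being the lower. The change from the gas phase to the conductor-like model of acetonitrile moves the isobutyl member's barrier by +2.8 kcal/mol and the 1,3-dioxolan-2-yl member's by +3.4 kcal/mol; taken as the 1,3-dioxolan-2-yl member's barrier less the isobutyl member's, the gap is -3.7 kcal/mol in the gas phase and -3.1 kcal/mol in the conductor-like model of acetonitrile, a move of 0.6 kcal/mol. Taking the counted pairs of the class together, 271 pairs of 267 reactions, barriers move by 2.4 kcal/mol in the median, gaps by 0.4 kcal/mol, each taken without its sign; in eight of ten pairs the gap moves by 0.9 kcal/mol at most; the order that is called in the gas phase, in 163 pairs, stands in the conductor-like model of acetonitrile in 133, is turned round in none and is too close to call in 30; this pair is among those counted. When a further pair of the class is taken up, carry the gap over from the gas phase to the conductor-like model of acetonitrile unchanged and allow 0.9 kcal/mol, which covers eight cases of ten; against a gap's 0.4 kcal/mol, a barrier's own median move is 2.4 kcal/mol: twice as much or more; these numbers are on the change of medium alone, not on how true the continuum model is. Worked on this pair: a move of 0.6 kcal/mol, within the allowance of 0.9 kcal/mol; and the order stands: the lower barrier is the 1,3-dioxolan-2-yl member's in the gas phase and in the conductor-like model of acetonitrile.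

How often such an estimate holds was counted on some computed cases of the class; for further cases it may hold less often.

Outside that comparison, on the same geometries, the more reliable ωB97M-V/def2-TZVP gives gas-phase barriers of 32.5 kcal/mol for the isobutyl member and 29.2 kcal/mol for the 1,3-dioxolan-2-yl member.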